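How far along its path does the saddle point of this step lie, and does that go with the other steps of its kind?

Let us begin with the drawing and with what sits on the reacting atoms: `Fc1ccccc1/[CH:3]=[S+:4]/[O-:7].CS[CH:6]=[CH2:9]>>CS[C@H:6]1[C@H:3](c2ccccc2F)[S:4][O:7][CH2:9]1`. In the molecule `Fc1ccccc1/[CH:3]=[S+:4]/[O-:7]`, C3 carries one hydrogen and a phenyl ring, and that ring has a fluorine on the carbon next to the one bonded to C3. C3 is doubly bonded to S4, and S4 holds O7 by a single bond, with a formal plus charge on S4 and a formal minus charge on O7. S4 and O7 carry nothing else. In the partner `CS[CH:6]=[CH2:9]`, C6 and C9 are the two carbons of a double bond. C6 carries one hydrogen and a sulfur atom, and that sulfur bears a methyl group. C9 is a methylene end with two hydrogens.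

As drawn, from left to right, this step is a 1,3-dipolar cycloaddition of a sulfine (a thiocarbonyl oxide) to an alkene.

Now follow the atoms across to `CS[C@H:6]1[C@H:3](c2ccccc2F)[S:4][O:7][CH2:9]1`. Two bonds form: C3-C6 joins the carbon of the sulfine to the alkene carbon that bears the sulfur substituent, and O7-C9 joins the oxygen to the methylene end. C3-S4 drops to a single bond, and C6-C9 drops to a single bond. O7-S4 is drawn single on both sides, so the drawing shows no change there. No bond breaks in the drawing: every pair of atoms bonded on the left is still bonded on the right. The formal charges on S4 and O7 are gone from the product. C3, S4, O7, C9 and C6 make up a ring of five atoms in the product, with S4 and O7 side by side in it. In that ring C3 still bears its hydrogen and the fluorinated phenyl ring, C6 still bears its hydrogen and the sulfur with its methyl group, and C9 is a ring methylene bonded to O7. C3 and C6 are both drawn as stereocentres. The path runs through an exo transition state, where the reacting atoms form a ring of five atoms.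

A bond's progress is the share made of its change in Wiberg bond order from end to end of the path; the energies, electronic, in the gas phase, at B3LYP-D3(BJ)/def2-SVP, count from the complex of the two partners. The barrier comes to 21.9 kcal/mol, the reaction energy to -27.2 kcal/mol. The saddle point has C3-C6 at 2.31 Å (bond order 0.34) and O7-C9 at 1.99 Å (bond order 0.42). There the two forming bonds have come 38% of their way on the mean; in its class, 299 steps computed alike, the median is 37% and eight of ten lie between 33% and 39%: this step lies at the upper edge of that span, within a point of its end. Cut in two at their median reaction energy, -30.6 kcal/mol, these steps part so: the more downhill half has its saddle points at a median of 36%, the other half at 38%: in this class the bonds have come less far at the saddle points of the more downhill steps; this step is of the less downhill half. Three classes computed alike, in the order of their median reaction energies, each with that median and with the median of how far the bonds have come at its saddle points: a Diels-Alder reaction, 3,848 steps: -34.9 kcal/mol, 35%; this step's class, 299 steps: -30.6 kcal/mol, 37%; a four-electron ring opening of a 1-azetine, 284 steps: -6.2 kcal/mol, 46%. A next step of this step's class has 4 points to allow for around the class's median: eight of ten or more of its steps keep within that; less far the more downhill that next step is. The def2-SVP basis is too small for the bonds of oxidised sulfur. This step's barrier is better taken from ωB97M-V/def2-TZVP, which on the same geometries gives 29.3 kcal/mol. At ωB97M-V/def2-TZVP the median reaction energy for this step's class would be about -27 kcal/mol in place of -30.6 kcal/mol.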